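`CCC(C)=[C:5]=[O:8].CC(C)[CH:9]=[C:4]=O`

C9-C5 and C4-O8 are the two bonds I have to make, and I write the step out to place them: `CCC(C)=[C:5]=[O:8].CC(C)[CH:9]=[C:4]=O>>CC/C(C)=[C:5]1\[O:8][C:4](=O)[C@@H:9]1C(C)C`. C9-C5 is a new bond. C4-O8 is a new bond. C9-C4 drops to a single bond. C5-O8 drops to a single bond. Nothing comes apart entirely, so each partner stays whole.

The step drawn here, read from left to right, is a [2+2] cycloaddition of two ketenes to a 4-alkylidene beta-lactone (the diketene type).

Now I go through the atoms one by one. In `CCC(C)=[C:5]=[O:8]`, C5 is the central carbon of the cumulated unit: it holds O8 on one side and, on the other, a carbon with an ethyl and a methyl group. In `CC(C)[CH:9]=[C:4]=O`, C9 carries one hydrogen and an isopropyl group, and C4 stands between C9 and an oxygen with no label. That oxygen stays on C4 as the carbonyl oxygen. The new bonds tie C5 and O8 of one partner to C9 and C4 of the other. O8 ends up between C5 and C4. C9 keeps its hydrogen and its isopropyl group, and it now holds C4 and C5. C4 then carries two oxygens, O8 and the carbonyl oxygen. The double bond from C5 to the carbon with the ethyl and methyl groups is still there, outside the ring. The drawn product `CC/C(C)=C1\OC(=O)[C@@H]1C(C)C` holds a four-membered ring.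

I have two questions. Where on the path does the transition state lie? Do the two new bonds change together, or one after the other? I also want the height of the barrier. I follow the path from the reactant end.

For the energies, barriers are counted from the complex of the two partners; unless something else is named they are given in electronic energy, in the gas phase, at B3LYP-D3(BJ)/def2-SVP. For the bonds, charges are IAO charges and bond orders are Wiberg bond orders in the IAO basis.

I watch two atom pairs, C9 with C5 and C4 with O8: the distance in each pair, and the bond order. I stop here: at 26% of the stretch of the path in which the bonds change the electronic energy at B3LYP-D3(BJ)/def2-SVP in the gas phase is 22.5 kcal/mol above the complex of the two partners, with C9-C5 at 2.17 Å (bond order 0.23), C4-O8 at 2.33 Å (0.08).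

Next I want the top of the climb. Where does it stand along the stretch? The transition state lies at 42% of the stretch of the path in which the bonds change. Judged by how far the bond changes have come, the transition state is early.

I take its height now. The climb comes out as a 26.2 kcal/mol barrier in electronic energy above the complex of the two partners at B3LYP-D3(BJ)/def2-SVP in the gas phase. Beside it stands a 25.9 kcal/mol barrier in electronic energy above the complex of the two partners at ωB97M-V/def2-TZVP//B3LYP-D3(BJ)/def2-SVP in the gas phase.

That leaves the sequence, so I compare the two new bonds by name. Along the path C9-C5 changes before C4-O8. I pin each bond to its place on the stretch. C9-C5 is half changed at 44% of the stretch of the path in which the bonds change, and C4-O8 is half changed at 65% of that stretch.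

Then I go on toward the product side and look at the same two atom pairs once more. Distances and bond orders are again what I read. I stop again here: at 74% of the stretch of the path in which the bonds change the electronic energy at B3LYP-D3(BJ)/def2-SVP in the gas phase is 6.2 kcal/mol above the complex of the two partners, with C9-C5 at 1.64 Å (bond order 0.87), C4-O8 at 1.74 Å (0.63). At 74% of that stretch the path is not yet at its end: the energy there lies 35.5 kcal/mol above the minimum at the product end of the path. The step has a reaction energy in electronic energy between the minima at the two ends of the path at B3LYP-D3(BJ)/def2-SVP in the gas phase that comes to -29.3 kcal/mol.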